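Swap one methyl group on the alkene for a nitro group: what does that do to the barrier of this cycloaddition, and what looks different at its transition state?

The nitro reaction, as drawn, is `CC(=O)/[CH:6]=[N+:4](\C)[CH2-:1].C/[CH:9]=[CH:5]/[N+](=O)[O-]>>CC(=O)[C@H:6]1[N:4](C)[CH2:1][C@H:9](C)[C@H:5]1[N+](=O)[O-]`. Both members share the dipole `CC(=O)/[CH:6]=[N+:4](\C)[CH2-:1]`: a carbon C1 with a formal minus charge, a nitrogen N4 with a formal plus charge and a methyl group, and C6, which is double-bonded to N4 and carries an acetyl group. Its partner in the nitro member is `C/[CH:9]=[CH:5]/[N+](=O)[O-]`, with the nitro group on C5 and a methyl group on C9. In the methyl member the partner is `C/[CH:5]=[CH:9]/C`, and a methyl group takes the place of the nitro group on C5.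

Two bonds form, C6-C5 and C1-C9. C5-C9 drops to a single bond, and so does N4-C6. The product, `CC(=O)[C@@H:6]1[C@H:5]([N+](=O)[O-])[C@@H:9](C)[CH2:1][N:4]1C` in the nitro member and `CC(=O)[C@H:6]1[C@@H:5](C)[C@H:9](C)[CH2:1][N:4]1C` in the methyl member, is a five-membered ring with one nitrogen in it. The varied group sits directly on C5, an atom that gains a bond.

Three things are open. How far does the barrier move? Does the bond at C5 come along differently from the bond at C9? How evenly do the two new bonds build up?

Energies come in here, and energies are given in electronic energy at ωB97M-V/def2-TZVP//B3LYP-D3(BJ)/def2-SVP in the gas phase and a barrier is counted from the separated molecules, unless something else is named. Where a member can go endo or exo, its endo transition state is the one taken; the exo paths are not compared here. Start with the barrier. Going from the methyl member to the nitro member lowers the barrier in electronic energy above the separated molecules at ωB97M-V/def2-TZVP//B3LYP-D3(BJ)/def2-SVP in the gas phase by 9.1 kcal/mol, from 6.7 kcal/mol to -2.4 kcal/mol. The two structures can also be scored with the method that optimised them, and there the barrier in electronic energy above the separated molecules at B3LYP-D3(BJ)/def2-SVP in the gas phase for the methyl member, 2.7 kcal/mol, is higher than that for the nitro member, -8.1 kcal/mol.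

Now the transition states themselves. The bond orders are of Wiberg's kind, in the IAO basis, at B3LYP-D3(BJ)/def2-SVP. The transition state is early in both members.

The varied group stands on C5. The next bond to ask about is C6-C5. How far has it come in each member? The share of its change in bond order that C6-C5 has made at the transition state of the methyl member, 26%, is larger than that at the transition state of the nitro member, 11%.

The other new bond joins C1 to the alkene carbon C9, which carries a methyl group in both members. How far has C1-C9 come? The share of its change in bond order that C1-C9 has made at the transition state of the nitro member, 27%, is smaller than that at the transition state of the methyl member, 37%.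

How evenly do the two bonds change in each member? Here the synchronicity at the transition state of the nitro member, 0.58, is smaller than that at the transition state of the methyl member, 0.81.

Where does the step end? For the finished ring, the reaction energy in electronic energy between the separate, relaxed molecules of the two sides at ωB97M-V/def2-TZVP//B3LYP-D3(BJ)/def2-SVP in the gas phase for the methyl member, -59.6 kcal/mol, and that for the nitro member, -59.6 kcal/mol, are about the same.

Back at the transition states, with the two new bonds counted as a pair, the mean share of their change in bond order that the two forming bonds have made at the transition state of the methyl member, 31%, is larger than that at the transition state of the nitro member, 19%.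

Does this mean share go along with the barrier in this pair?

In this pair the lower barrier in electronic energy above the separated molecules at ωB97M-V/def2-TZVP//B3LYP-D3(BJ)/def2-SVP in the gas phase goes with the smaller mean share of their change in bond order that the two forming bonds have made at the transition state.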